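`C[C@@H:1]1[CH:3]=[C:5](Cl)[CH2:9][S:8]1(=O)=O>>C/[CH:1]=[CH:3]/[C:5](Cl)=[CH2:9].O=[S:8]=O`

`CC(=O)OC[C:5]1=[CH:3][C@H:1](C)[S:8](=O)(=O)[CH2:9]1>>CC(=O)OC[C:5](/[CH:3]=[CH:1]/C)=[CH2:9].O=[S:8]=O`

Taken from left to right as drawn, each of the two reactions is a cheletropic loss of sulfur dioxide from a 3-sulfolene to a diene.

The single change between the two structures is the group on C5: a chlorine atom in the chloro member, an acetoxymethyl group in the acetoxymethyl member. On the left-hand side of each reaction stands one molecule, a five-membered ring of one sulfur atom and four carbon atoms. In that ring S8 carries two oxygen atoms and is bonded to C1 and C9, C1 carries a methyl group, and C3 and C5 are joined by the ring's double bond. On the right-hand side stand two molecules: an open-chain diene with the carbon sequence C1, C3, C5, C9, and sulfur dioxide, which holds S8. In both members C1-S8 and C9-S8 are lost. The right-hand side has double bonds at C1-C3 and C5-C9 that the left-hand side lacks, and C3-C5, double in the ring, is a single bond in the diene. The chlorine atom is bonded directly to C5 on both sides. The acetoxymethyl group is bonded to C5 through its methylene carbon on both sides, with its ester oxygen and carbonyl carbon further off. C5 is itself an atom whose bonds change: it is an end of both C3-C5 and C5-C9.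

Right-hand side less left-hand side, taken between the separate, relaxed molecules of the two sides: that is either member's reaction energy; the level B3LYP-D3(BJ)/def2-SVP and the gas phase are common to the four reaction energies; the four numbers rest on the structures optimised at B3LYP-D3(BJ)/def2-SVP, on which the harmonic frequencies are computed at the same level; reaction energies are ranked with their signs, the more negative being the lower, and not ranked at 1.0 kcal/mol or less apart; each free energy is that of ideal gases at 1 atm and 298.15 K; where one molecule becomes two, vibration is traded for the free motion of a further molecule, and the entropy so gained puts the reaction energy in free energy below the electronic one.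

In electronic energy the reaction energy of the chloro member is 5.6 kcal/mol and that of the acetoxymethyl member 8.8 kcal/mol, so that the chloro member lies 3.2 kcal/mol lower.

In free energy the chloro member shows a reaction energy of -11.1 kcal/mol, the acetoxymethyl member one of -7.4 kcal/mol, so that the chloro member lies 3.7 kcal/mol lower.

The acetoxymethyl member's reaction energy less the chloro member's equals the energy of an exchange on paper, in which the acetoxymethyl member's reaction runs forwards and the chloro member's backwards.

On going from electronic energy to free energy the reaction energy of the chloro member shifts by -16.7 kcal/mol, the one of the acetoxymethyl member by -16.2 kcal/mol; the difference between the two changes by 0.5 kcal/mol, from +3.2 kcal/mol to +3.7 kcal/mol.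

Within the class (406 counted pairs from 286 reactions), this change of the kind of energy shifts a reaction energy by 16.4 kcal/mol and the difference within a pair by 0.5 kcal/mol, median sizes; in eight pairs out of ten the difference changes by at most 1.0 kcal/mol; of 299 pairs with a lower member in electronic energy, that member is still the lower in free energy in 274, the other one in none, and the call is too close in 25; this pair is one of the pairs counted for the class.

In the case of one more pair from this class, the difference in free energy can be put equal to the one in electronic energy, a rule that is off by 1.0 kcal/mol or less eight times out of ten; the lower member stays the lower in 274 of 299 pairs that can be ranked; one reaction energy alone shifts by 16.4 kcal/mol in the median, at least double the 0.5 kcal/mol of a difference; what is measured is the change of the kind of energy, not the error of the harmonic treatment.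

For this pair the rule is off by 0.5 kcal/mol, a miss within the 1.0 kcal/mol that covers eight pairs in ten; the ranking is the same both times: the chloro member lies lower in electronic energy and in free energy.

How often such an estimate holds was counted on some computed cases of the class; for further cases it may hold less often.

On the same geometries the more reliable ωB97M-V/def2-TZVP gives electronic reaction energies of +14.9 kcal/mol for the chloro member and +17.7 kcal/mol for the acetoxymethyl member.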